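Bonds to keep track of in `O=[C:1]1[CH2:5][C@@:3](c2ccco2)(C(F)(F)F)[O:6]1>>O=[C:1]=[CH2:5].FC(F)(F)[C:3](c1ccco1)=[O:6]`: C5-C3, O6-C1, C5-C1 and C3-O6. The step drawn here, read from left to right, is a [2+2] cycloreversion of a beta-lactone to a ketene and a carbonyl compound.

The reactant, `O=[C:1]1[CH2:5][C@@:3](c2ccco2)(C(F)(F)F)[O:6]1`, is a single molecule holding a four-membered ring, a cyclic ester. Note to self: walk the ring by its labels. C1 is the carbonyl carbon and carries an exocyclic oxygen. It is bonded to the methylene carbon C5 and to the ring oxygen O6. C5 is bonded on to C3, and C3 closes the ring back to O6. Beyond its two ring bonds, C5 bears two hydrogens and nothing else. C3 is the substituted carbon: besides C5 and O6 it bears a trifluoromethyl group and a furan ring, attached through the furan carbon next to the furan oxygen. With four different groups on it, C3 is a stereocentre, and the drawing fixes one configuration.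

Two bonds break, C5-C3 and O6-C1, and these two share no atom. The other two ring bonds remain: C5-C1 rises to a double bond, and C3-O6 rises to a double bond. No pair of atoms that was unbonded in the reactant ends up bonded, and the one molecule becomes two. One is ketene, `[CH2:5]=[C:1]=O`, where C1 now bears two double bonds, one to C5 and one to its carbonyl oxygen, and C5 is a methylene end. The other is the ketone `[O:6]=[C:3](c1ccco1)C(F)(F)F`, where C3 now bears a carbonyl oxygen, O6, and is no longer a stereocentre.

Counted from the reactant at its lowest located minimum; in this class one molecule passes through the saddle point; all at B3LYP-D3(BJ)/def2-SVP in the gas phase, the geometries and harmonic frequencies too. The energy that vibrations keep at absolute zero, the zero-point energy, differs between starting point and saddle point: that difference is added. 50.1 kcal/mol in electronic energy, 47.3 kcal/mol with zero-point energy: a correction of -2.8 kcal/mol. 166 reactions counted for the class: a median correction of -3.0 kcal/mol, four in five between -3.5 kcal/mol and -2.6 kcal/mol. What to try on a further reaction of the class: take off 3.0 kcal/mol, allow a margin of 0.5 kcal/mol; at least four cases in five stayed inside that. 50.1 kcal/mol less 3.0 kcal/mol leaves 47.1 kcal/mol; computed: 47.3 kcal/mol; the gap, 0.2 kcal/mol, lies inside the margin.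

How often such an estimate holds was counted on some computed cases of the class; for further cases it may hold less often.

With the geometries unchanged, a better level, ωB97M-V/def2-TZVP, gives this step an electronic barrier of 58.8 kcal/mol.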